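The forecaster reasoned on seeing `C1C([C@H](n2c(=O)c(n[c:7]([CH:1]=[CH2:5])c2)Nc2ccc(OC)nc2C(F)(F)F)C)C1.C1CC[CH:9]CC1>>C1CC[CH:9](CC1)[CH2:5][CH:1][c:7]1nc(c(=O)n(c1)[C@@H](C1CC1)C)Nc1c(C(F)(F)F)nc(cc1)OC` that the cyclohexyl radical would attack the terminal carbon C5 of the vinyl group. The drawing shows an attack of a carbon radical at the methylene carbon of a vinyl arene. As drawn, C5-C9 forms and C5-C1 turns into a single bond, and the product carries its unpaired electron on C1. C9 is the radical carbon of a six-membered ring, and C5 bears two hydrogens.

The forecaster reasoned that the attacking radical would be nucleophilic, with a fairly high-lying singly occupied orbital. It argued that the ring around the vinyl group would lower the acceptor orbital, so that polar charge transfer should help. The forecaster judged that unsubstituted C5 would be open to attack. The forecaster expected a new radical at C1 that would be benzylic in character and delocalised into the ring through C7. It reasoned that the step should be clearly exothermic, since a carbon-carbon pi bond would give place to a stronger sigma bond. The forecaster thought that attraction between the two partners before reaction would raise the barrier slightly, and it assumed that part of that attraction would persist at the transition state. It inferred its figure for the barrier from additions of secondary alkyl radicals to styrene-like alkenes. It concluded that exothermicity and polar help should give an early transition state, with C5-C9 long there.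

Now to the calculation, where gas-phase electronic energy is meant, measured from the two partners' complex. The origin of both geometries and energies is a neural network potential named OrbMol v2. How high is the step? The calculation arrives at a barrier of 8.7 kcal/mol. The blind forecast of 6.5 kcal/mol for the barrier lies 2.2 kcal/mol under the calculated value. Over the whole step it gives a reaction energy of -28.1 kcal/mol, between the minima at either end. Just one starting conformer and arrangement of the partners was followed.

The geometries begin with the substrate, which has a C5-C1 length of 1.33 Å at the path's start and C1-C7 measuring 1.47 Å at the reactant end. Opposite these stand C5-C1 measuring 1.49 Å in the path's last minimum, C1-C7 measuring 1.39 Å at the path's product end and C5-C9 measuring 1.55 Å at the end of the path. Between those two pictures lie C5-C1 measuring 1.35 Å in the transition state, C1-C7 measuring 1.46 Å at the transition state and C5-C9 measuring 2.35 Å at the saddle. On the new bond, the forecast of 2.32 Å for C5-C9 is 0.03 Å shorter than the calculated value. The potential was fitted to ωB97M-V in def2-TZVPD.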